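How high is the barrier of the step `c1cc(c2c(c1)nc(nc2N)N)O[C@H:9]([c:2]1cccc(c1)Cl)C.c1cc2c(C(=O)[N:5]([O:7])C2=O)cc1>>c1ccc2nc(N)nc(N)c2c1O[C:9](C)[c:2]1cc(Cl)ccc1.c12c(C(=O)[N:5](C1=O)[OH:7])cccc2`, and how long are C9-H9 and H9-O7 at its transition state?

The forecaster reasoned that the electrophilic oxygen of the phthalimide oxyl would take H9 from C9 of the substrate. The forecaster saw the structures, the changing bonds, the method and what was asked, and no number. The forecaster judged C9 to be especially activated. It pictured a radical at C9 stabilised by the ring, the aryloxy oxygen and the methyl group. It expected C9-H9 to be fairly weak. The forecaster thought H9-O7 in the hydroxy imide would be only moderately strong. It reasoned that the oxyl radical was itself somewhat stabilised. The forecaster expected a small driving force from these two bonds.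

The forecaster argued that a polar match would help. The electron-poor oxyl oxygen should draw charge from C9-H9. The substrate should be a good donor, and its meta chlorine should oppose this slightly. Some cost was still expected at the saddle point. The forecaster assumed that contacts between the amino groups and the imide carbonyls would hold the partners together. Part of that stabilisation should be lost in the roughly linear transfer geometry. Full radical delocalisation should also need the ring to align with the breaking bond. The forecaster concluded that these costs would set the barrier.

The forecaster expected a nearly central transition state from the small driving force. It reasoned that a bond from oxygen to hydrogen was naturally shorter than one from carbon to hydrogen. C9-H9 should therefore be a little longer than H9-O7 at that point.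

The reaction is a hydrogen atom transfer to the phthalimide N-oxyl radical.

As for the energies, the scale is gas-phase electronic energy, from the two partners' complex. Both energies and geometries are those of a neural network potential, OrbMol v2. The potential aims to copy ωB97M-V/def2-TZVPD. Electronic energies were corrected by a small network taught on similar steps at the potential's target DFT level.

The computation gives a 25.9 kcal/mol barrier. The blind guess of 11.0 kcal/mol for the barrier proved 14.9 kcal/mol too low. This step carries a reaction energy of 7.7 kcal/mol, from the first minimum to the last, the products lying together as one complex. At this level and between these minima, the step is uphill, less favourable than the forecaster's guess of a small driving force. The start is one located arrangement of the partners, in one conformer, which need not be the lowest.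

The ring bond at C9 appears as C9-C2 measuring 1.51 Å at the reactant end, C9-C2 measuring 1.49 Å at the saddle point and C9-C2 measuring 1.41 Å at the product end of the path. The bond from the oxyl oxygen to nitrogen comes out as N5-O7 measuring 1.25 Å at the start of the path, N5-O7 measuring 1.33 Å in the transition structure and N5-O7 measuring 1.36 Å at the path's product end.

C9-H9 breaks in this step. The optimised structures show C9-H9 of length 1.09 Å at the path's reactant end and C9-H9 measuring 1.35 Å at the saddle. The forecast of 1.29 Å for C9-H9 ended up 0.06 Å too short.

H9-O7 forms in this step. This bond shows an H9-O7 length of 0.97 Å in the path's last minimum and H9-O7 measuring 1.21 Å at the transition state. The guess of 1.23 Å for H9-O7 ended up 0.02 Å too long. Zero-point energy is left out of the electronic energies, and a hydrogen moves in this step.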